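How high is the barrier for the hydrogen transfer from `C=C[NH:1][NH2:2]` to `[CH:4]#[C:9]C` at each level of theory used, and how far do these levels differ from one another?

In `[CH:4]#[C:9]C` the triple bond C9-C4 carries a methyl group on C9 and a hydrogen on C4. In `C=C[NH:1][NH2:2]` a vinyl group sits on N1, which also carries H1, while N2 carries H2 and one further hydrogen. The drawn structures show which bonds must change: C9-H1 and C4-H2 form, H1-N1 and H2-N2 break, and N1-N2 rises to a double bond. C9-C4, a triple bond on the reactant side, is a double bond on the product side. The products are `[H]/[N:2]=[N:1]\C=C` and `[CH2:4]=[CH:9]C`. At the saddle point the reacting atoms C9, C4, H2, N2, N1 and H1 form a ring of six atoms.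

The saddle point and the minima on both sides were optimised at B3LYP-D3(BJ)/def2-SVP, and every other level is a single point on those geometries. What barrier does the optimisation's own level give, what does each other level give, and how far does each stand from the first?

Barriers are counted from the separated molecules; unless something else is named they are given in electronic energy, in the gas phase, at B3LYP-D3(BJ)/def2-SVP. The calculation gives a barrier of 36.9 kcal/mol in electronic energy above the separated molecules at B3LYP-D3(BJ)/def2-SVP in the gas phase. For the overall step it finds a reaction energy of -11.1 kcal/mol in electronic energy between the separate, relaxed molecules of the two sides at B3LYP-D3(BJ)/def2-SVP in the gas phase.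

Next comes B3LYP/def2-SVP, with the same basis set. On the same geometries the step has a barrier of 41.3 kcal/mol in electronic energy above the separated molecules at B3LYP/def2-SVP//B3LYP-D3(BJ)/def2-SVP in the gas phase. For the overall step there is a reaction energy of -11.2 kcal/mol in electronic energy between the separate, relaxed molecules of the two sides at B3LYP/def2-SVP//B3LYP-D3(BJ)/def2-SVP in the gas phase. Going from B3LYP-D3(BJ)/def2-SVP to B3LYP/def2-SVP//B3LYP-D3(BJ)/def2-SVP, in electronic energy in the gas phase, raises the barrier, counted from the separated molecules, by 4.4 kcal/mol.

Two levels remain, each with another functional and another basis set. What does M06-2X/def2-TZVP give? Computed on those geometries, the step has a barrier of 49.3 kcal/mol in electronic energy above the separated molecules at M06-2X/def2-TZVP//B3LYP-D3(BJ)/def2-SVP in the gas phase. For the overall step there is a reaction energy of -6.4 kcal/mol in electronic energy between the separate, relaxed molecules of the two sides at M06-2X/def2-TZVP//B3LYP-D3(BJ)/def2-SVP in the gas phase. Going from B3LYP-D3(BJ)/def2-SVP to M06-2X/def2-TZVP//B3LYP-D3(BJ)/def2-SVP, in electronic energy in the gas phase, raises the barrier, counted from the separated molecules, by 12.3 kcal/mol.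

And ωB97M-V/def2-TZVP? On the same geometries once again, the step has a barrier of 48.7 kcal/mol in electronic energy above the separated molecules at ωB97M-V/def2-TZVP//B3LYP-D3(BJ)/def2-SVP in the gas phase. For the overall step there is a reaction energy of -9.1 kcal/mol in electronic energy between the separate, relaxed molecules of the two sides at ωB97M-V/def2-TZVP//B3LYP-D3(BJ)/def2-SVP in the gas phase. Going from B3LYP-D3(BJ)/def2-SVP to ωB97M-V/def2-TZVP//B3LYP-D3(BJ)/def2-SVP, in electronic energy in the gas phase, raises the barrier, counted from the separated molecules, by 11.7 kcal/mol.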